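The forecaster thought first of a ring of four reacting atoms, in which an alkyl carbon would be handed from oxygen to carbon. The two reactants are `C[C:9](C)=[CH:2]N` and `C[CH2:6][O:8]N`, and the product is `C[C:9](C)([CH:2](N)[O:8]N)[CH2:6]C`. Between these drawings C6-C9 forms, O8-C2 forms and C6-O8 breaks.

What did the forecaster make of the substituents? The forecaster reasoned that the amino nitrogen on C2 would push electron density onto C9. It reasoned that C9 would then attack C6 in the manner of a substitution, with O8 as the leaving group. The forecaster pictured C2 taking on iminium character, and it thought that O8 would close onto that carbon.

How high did the barrier look from the structures alone? The forecaster argued that a four-centre arrangement around a tetrahedral carbon would be geometrically awkward. It reasoned that the gas phase would give no help to the separated charge. The forecaster concluded that the barrier should be high, and it thought that the enamine nitrogen would take something off it.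

What did it picture at the saddle point? The forecaster expected C6-O8 to be stretched but not gone. It expected O8-C2 to be only partly made and the longer of the two. The forecaster judged that much bond reorganisation would place the transition state in the middle between the two sides.

Bond orders (Wiberg, IAO basis) and IAO charges are ours, at B3LYP-D3(BJ)/def2-SVP on the geometries of the RGD1 data set. The saddle point and the energies are that set's own: electronic energies at B3LYP-D3/TZVP in the gas phase, each side as the set optimised it, each molecule on its own. The set assigned the saddle point to this reaction with a trained classifier, and it reports no path followed from it at a DFT level.

How long is the new carbon-oxygen contact? The optimised saddle point has an O8-C2 distance of 2.02 Å at the transition state. On that distance, the forecast of 2.15 Å for O8-C2 came out 0.13 Å too long, which counts as a hit.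

And the bond that breaks? In the same structure there is a C6-O8 distance of 2.15 Å. The forecast of 2.05 Å for C6-O8 came out 0.10 Å too short, which counts as a hit. The guess that O8-C2 would be the longer of the two does not hold, however: it is shorter than C6-O8. The third side of the ring shows a C6-C9 distance of 2.46 Å.

How do the bond orders look? The analysis finds a C6-C9 bond order of 0.38, an O8-C2 bond order of 0.31 and a C6-O8 bond order of 0.38. The former double bond keeps a C9-C2 bond order of 1.36.

How far has each bond come? As shares of the change between reactant and product, C6-C9 stands at 39% of its change in bond order, and O8-C2 stands at 34% of its change in bond order. For the breaking bond, C6-O8 stands at 60% of its change in bond order. Set side by side, at the transition state, C6-O8 is further along than C6-C9, and C6-C9 and O8-C2 are about equally far along at the transition state. Over all of them, the three forming and breaking bonds have made 45% of their change in bond order on average at the transition state. The spread among them is expressed by a synchronicity of 0.82 at the transition state.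

Where does that place the saddle point between the two sides? The blind forecast that the transition state would be central holds: this is a central transition state.

What of the energies? The product side comes with a -21.6 kcal/mol reaction energy. The way back has a reverse barrier of 84.7 kcal/mol above the product. In the forward direction the data set has a barrier above the separate reactants that comes to 63.1 kcal/mol. As to this height, the blind forecast of 48.0 kcal/mol for the barrier came out 15.1 kcal/mol too low. A second calculation, at the more reliable ωB97M-V/def2-TZVP//B3LYP-D3(BJ)/def2-SVP and with each molecule at its lowest located minimum, gives this step a forward barrier of 75.7 kcal/mol.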